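`O=C1CC/[N+:5](=[CH:9]\c2ccc(Br)cc2)[N-:4]1.C[CH:6]=[O:8]`

The dipole carries a para-bromophenyl group on C9, which also bears one hydrogen, and C9 is double-bonded to N5, the formally positive nitrogen. N5 is bonded to N4, the formally negative nitrogen, and both nitrogens belong to one ring, with a methylene group next to N5 and the ring carbonyl group next to N4. In the partner, C6 bears a methyl group and one hydrogen and is double-bonded to O8. The reaction as drawn is `O=C1CC/[N+:5](=[CH:9]\c2ccc(Br)cc2)[N-:4]1.C[CH:6]=[O:8]>>C[C@@H:6]1[C@H:9](c2ccc(Br)cc2)[N:5]2CCC(=O)[N:4]2[O:8]1`. C9-C6 forms and N4-O8 forms; C9-N5 drops to a single bond, and C6-O8 drops to a single bond. The step drawn here, read from left to right, is a 1,3-dipolar cycloaddition of an azomethine imine to a carbonyl group. This way round is one of two ways in which these two partners could add; calculation alone does not settle which way such partners take in an experiment.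

How high is the barrier of this step? Which kind of energy is meant when that height is quoted, and from which starting point is it counted? In what follows, energies are given in electronic energy at ωB97M-V/def2-TZVP//B3LYP-D3(BJ)/def2-SVP in the gas phase and a barrier is counted from the separated molecules, unless something else is named. The endo transition state presents a barrier that comes to 23.9 kcal/mol above the separated molecules, in electronic energy at ωB97M-V/def2-TZVP//B3LYP-D3(BJ)/def2-SVP in the gas phase.

Zero-point energy is the energy of vibration that a molecule retains in its lowest vibrational state. Including that term gives a barrier that comes to 26.3 kcal/mol above the separated molecules, in electronic energy with zero-point energy at ωB97M-V/def2-TZVP//B3LYP-D3(BJ)/def2-SVP in the gas phase. Enthalpy shows a barrier that comes to 25.2 kcal/mol above the separated molecules, in enthalpy at ωB97M-V/def2-TZVP//B3LYP-D3(BJ)/def2-SVP in the gas phase. The next kind is free energy, which presents a barrier that comes to 40.7 kcal/mol above the separated molecules, in free energy (harmonic, 1 atm) at ωB97M-V/def2-TZVP//B3LYP-D3(BJ)/def2-SVP in the gas phase. Treating the low modes separately gives a barrier that comes to 40.5 kcal/mol above the separated molecules, in free energy (low modes after Grimme, 1 atm) at ωB97M-V/def2-TZVP//B3LYP-D3(BJ)/def2-SVP in the gas phase. With the other standard state, the harmonic treatment yields a barrier that comes to 38.8 kcal/mol above the separated molecules, in free energy (harmonic, 1 M) at ωB97M-V/def2-TZVP//B3LYP-D3(BJ)/def2-SVP in the gas phase. On that same standard state, the low-mode treatment yields a barrier that comes to 38.6 kcal/mol above the separated molecules, in free energy (low modes after Grimme, 1 M) at ωB97M-V/def2-TZVP//B3LYP-D3(BJ)/def2-SVP in the gas phase.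

All of these share one zero, the separated molecules. The two partners also form a complex, and that minimum offers a second zero. Seen from there, the same saddle point shows a barrier that comes to 35.7 kcal/mol above the complex of the two partners, in electronic energy at ωB97M-V/def2-TZVP//B3LYP-D3(BJ)/def2-SVP in the gas phase. In free energy, the calculation places it at a barrier that comes to 39.6 kcal/mol above the complex of the two partners, in free energy (harmonic, 1 atm) at ωB97M-V/def2-TZVP//B3LYP-D3(BJ)/def2-SVP in the gas phase. Counted from the complex of the two partners the barrier in electronic energy at B3LYP-D3(BJ)/def2-SVP in the gas phase is 12.6 kcal/mol higher than counted from the separated molecules. The depth of the complex is no sharp number here: in a double-zeta basis close partners borrow each other's basis functions, and that lowers both the complex and the transition state by a few kcal/mol against the separated molecules.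

Where does the step lead? The path closes with a 32.8 kcal/mol reaction energy between the minima at the two ends of the path, in electronic energy at B3LYP-D3(BJ)/def2-SVP in the gas phase. The step shows a 23.8 kcal/mol reaction energy between the minima at the two ends of the path, in electronic energy at ωB97M-V/def2-TZVP//B3LYP-D3(BJ)/def2-SVP in the gas phase.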